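`C[C:8]1(C)[O:1][CH:7]=[C:3]1c1ccoc1`

Two methyl groups sit on C8, the furan ring sits on C3 and a single hydrogen sits on C7, while O1 bridges C7 and C8 to close the ring of `CC1(C)OC=C1c1ccoc1`. Neither methyl group nor the furan ring is drawn with any change across the step, which reads `C[C:8]1(C)[O:1][CH:7]=[C:3]1c1ccoc1>>C[C:8](C)=[C:3](c1ccoc1)[CH:7]=[O:1]`.

The step drawn here, read from left to right, is a four-electron ring opening of a 2H-oxete.

One bond breaks, O1-C8. C7-C3 drops to a single bond, O1-C7 rises to a double bond, and C3-C8 rises to a double bond. That leaves open questions. How far must the breaking bond stretch to reach the saddle point? Do the neighbouring ring bonds wait, or do they move with it? Is there a stop on the way to the open product?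

Begin with the stretch. The optimised structures have O1-C8 measuring 1.49 Å at the reactant end of the path and O1-C8 measuring 2.07 Å at the transition state.

How far has each bond travelled at that point? By bond order is meant the Wiberg bond order in the IAO basis, by charge the IAO charge, at B3LYP-D3(BJ)/def2-SVP. The saddle point shows O1-C8 with a bond order of 0.42 at the transition state, and O1-C8 has covered 56% of the way to its product bond order. Around it, the ring has O1-C7 with a bond order of 1.41, C3-C8 with a bond order of 1.15 and C7-C3 with a bond order of 1.44.

Where does this point lie between the two ends? The saddle point is central. And the stop on the way? The path runs in one stage.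

Which end of the breaking bond takes up the electrons? The calculation places -0.38 e on O1 at the reactant end of the path and -0.46 e on O1 at the transition state. At the other end of the bond, it places 0.26 e on C8 at the reactant end of the path and 0.27 e on C8 at the transition state.

How high is the climb to this saddle point? Barriers are counted from the minimum at the reactant end of the path; unless something else is named they are given in electronic energy, in the gas phase, at ωB97M-V/def2-TZVP//B3LYP-D3(BJ)/def2-SVP. For the ring opening, the calculation gives a barrier above the minimum at the reactant end of the path, in electronic energy at ωB97M-V/def2-TZVP//B3LYP-D3(BJ)/def2-SVP in the gas phase that comes to 28.6 kcal/mol.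

What does a continuum medium do to that climb? At B3LYP-D3(BJ)/def2-SVP, in electronic energy, the SMD (solvation model based on density) continuum model of acetonitrile in place of the gas phase lowers the barrier, counted from the reactant at its lowest located minimum, by 1.8 kcal/mol.

Where does the step end? The open product closes the path with a -16.7 kcal/mol reaction energy between the minima at the two ends of the path, in electronic energy at ωB97M-V/def2-TZVP//B3LYP-D3(BJ)/def2-SVP in the gas phase.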